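Student: How high is the barrier of this step, when one saddle point can be quoted as several numbers? A neural network potential, OrbMol v2, did the calculation.

Tutor: Let us begin with the drawing, `Fc1ccc(/[N:10]=[CH:5]\c2cc3ccsc3s2)cc1.O=[C:4]([C@@H]1CCC[N:9]1[C:11]1=[CH:3]COCC1)[OH:7]>>O=[C:4]([C@@H]1CCC/[N+:9]1=[C:11]1\CCOC[C@@H:3]1[C@@H:5](c1cc2ccsc2s1)[NH:10]c1ccc(F)cc1)[O-:7]`. On the imine side, C5 carries the fused ring system with its two sulfur atoms, and N10, doubly bonded to C5, carries the fluorophenyl ring. In the pyranone proline enamine, C3 is doubly bonded to C11, and C11 carries N9, the ring nitrogen of the proline. The carbon beside N9 in that ring bears the carboxylic acid group, with C4 as its carbon and H7 on O7.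

Now compare the two sides. Two bonds form, C5-C3 and N10-H7, and H7-O7 breaks. C11-C3 drops to a single bond, N10-C5 drops to a single bond, and N9-C11 rises to a double bond. The product has a positive formal charge on N9 and a negative one on O7.

In kind, the step is an addition of a proline enamine to an imine.

How high is the saddle point, then, and what becomes of that number as the kind of energy changes? To begin with, the scale is gas-phase electronic energy, and a barrier counts from the separated molecules, unless said otherwise.

The step has a barrier that comes to 6.3 kcal/mol above the separated molecules, in electronic energy. Only one starting conformer was followed. One correction fitted to DFT is in the numbers, the saddle point lowered by three tenths of a kcal/mol.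

The treatment of low modes after Grimme gives each vibration an entropy between that of a harmonic oscillator and that of a free rotor, the softer the vibration the closer to the rotor, while zero-point energy and enthalpy stay harmonic. Going from electronic energy to free energy (Grimme, 1 atm) raises the barrier, counted from the separated molecules, by 17.6 kcal/mol. The step then has a barrier that comes to 23.9 kcal/mol above the separated molecules, in free energy (Grimme, 1 atm).

One setting remains, the standard state. Going from electronic energy to free energy (Grimme, 1 M) raises the barrier, counted from the separated molecules, by 15.7 kcal/mol. With that choice, the step has a barrier that comes to 22.0 kcal/mol above the separated molecules, in free energy (Grimme, 1 M).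

And what about the product side? The reaction has a reaction energy that comes to 4.9 kcal/mol between the minima at the two ends of the path, in electronic energy. The potential stands in for ωB97M-V/def2-TZVPD.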